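A: How high is the barrier for this step?

B: Let us read the drawing first, a ruthenium hydride complex beside a cyclic ketone. `C#CCCCN1c2ccccc2[C:2](=[O:5])CS1(=O)=O.[RuH:4]1<-2<-3<-4<-5<-6(<-[c]7(C)[cH]2[c]3(C)[cH]4[c]6([cH]75)C)<-[NH2:1]CC[N]1S(c1ccc(cc1)C)(=O)=O>>C#CCCCN1c2ccccc2[C@@H:2]([OH:5])CS1(=O)=O.[Ru:4]<-1<-2<-3<-4<-56([NH:1]CC[N]6S(c6ccc(C)cc6)(=O)=O)<-[cH]6[c]1([cH]5[c]4([cH]2[c]63C)C)C`. The neural network potential OrbMol v2 supplied the energies and structures.

A: What sits on the metal?

B: Arrows in the drawing mark ligand atoms that lend electrons to the metal, and neighbouring carbons with arrows are held side-on as one unit. In the starting complex Ru4 bears mesitylene and a tosylated ethylenediamine. Ru4 also carries H4, and N1 of the diamine carries H1. The diamine closes a five-membered ring with Ru4 through N1 and the sulfonylated nitrogen, and that nitrogen bears the tolyl sulfonyl group.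

A: And the partner?

B: C2 is the ketone carbon, bonded to O5. It sits in a six-membered ring fused to a benzene ring, and that ring also holds a sulfonyl group and a nitrogen. C2 is bonded to the fused benzene ring and to a methylene next to the sulfonyl group. The chain on the ring nitrogen ends in an alkyne, which stays untouched.

A: Which atoms move?

B: As drawn, the step is a transfer of two hydrogens, one from ruthenium and one from nitrogen, to a carbonyl group. As the drawing has it, C2-H4 and O5-H1 form, and Ru4-H4 and N1-H1 break. The product drawing carries one set configuration at C2, now an alcohol carbon. At the start and at the end the two molecules form a single complex.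

A: The drawing leaves things open. How does the ketone lie against the complex?

B: In the arrangement computed, the aromatic ring on C2 faces the ring ligand of Ru4.

A: Do H4 and H1 travel in step?

B: At the transition state Ru4-H4 reads 1.75 Å, and at the saddle point C2-H4 reads 1.42 Å. N1-H1 is 1.05 Å in the transition state, and at the saddle point O5-H1 comes to 1.65 Å. At this saddle point the hydride is the atom on the move, and the proton is still on nitrogen.

A: How do the atoms line up along those paths?

B: At the saddle point the angle Ru4-H4-C2 comes to 152°, and at the transition state the angle N1-H1-O5 comes to 158°.

A: And the frame around them?

B: O5-C2 stands at 1.27 Å at the saddle, and Ru4-N1 stands at 2.12 Å at the saddle.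

A: What about the first minimum and the second minimum?

B: No bond lengths are given for the start and the end, as too few were checked.

A: Back to my question, then. How tall is it?

B: OrbMol v2 was fitted to ωB97M-V/def2-TZVPD, and a small network trained at that level on similar steps corrected the electronic energies.

A: And the figure?

B: Values are gas-phase electronic energy, measured from the first minimum. The step climbs over a 10.6 kcal/mol barrier. Only one starting conformer and arrangement of the partners was followed.

A: And going backward from the second minimum?

B: That leaves a return barrier of 12.9 kcal/mol. Counted from the start, the final form is 2.3 kcal/mol lower.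

A: Does a moving hydrogen touch these figures?

B: Electronic energies contain no zero-point energy, while a hydrogen moves in this step.

A: Does the path hold a single saddle point?

B: A stop on the way, at an ion pair in which only the hydride has moved, is not ruled out by this method, and it would mean a second saddle point.

A: And the steps around this one?

B: The other steps of the cycle were not calculated.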